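Question: how does the barrier of the cycloaddition `[CH2:3]=[N+:1]=[N-:4].C[C:9](C1CC1)=[CH2:8]>>C[C@@:9]1(C2CC2)[CH2:3][N:1]=[N:4][CH2:8]1` come out when one set of geometries is evaluated at several levels of theory?

Answer. At the saddle point the reacting atoms C3, N1, N4, C8 and C9 form a ring of five atoms, and every bond that changes lies in it. The three-atom partner is `[CH2:3]=[N+:1]=[N-:4]`, with a methylene end C3, a central N1 that carries the positive formal charge, and a terminal N4 that carries the negative one. The two-atom partner is `C[C:9](C1CC1)=[CH2:8]`, in which C9 bears a methyl group and a cyclopropyl group, while C8 is an unsubstituted methylene end. Two new bonds close the ring: C3-C9 forms and N4-C8 forms. Within the partners, C3-N1 drops to a single bond and C9-C8 drops to a single bond. The product `C[C:9]1(C2CC2)[CH2:3][N:1]=[N:4][CH2:8]1` keeps a double bond between the two nitrogen atoms, and its quaternary carbon C9 still holds both substituents.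

What remains open is a matter of energy. How high is the saddle point above the two molecules, and what does the ring closure return? How does each answer depend on the level chosen? The convention comes before any number: unless something else is named, an energy here is an electronic energy at B3LYP-D3(BJ)/def2-SVP in the gas phase, and a barrier is counted from the separated molecules. The saddle point and the minima on both sides were optimised at that level, and every other level is a single point on those structures.

On its own geometries the optimisation level yields a barrier in electronic energy above the separated molecules at B3LYP-D3(BJ)/def2-SVP in the gas phase that comes to 15.7 kcal/mol. For the ring closure as a whole it yields a reaction energy in electronic energy between the separate, relaxed molecules of the two sides at B3LYP-D3(BJ)/def2-SVP in the gas phase that comes to -30.9 kcal/mol.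

With the basis set kept, the next level returns a barrier in electronic energy above the separated molecules at PBE0-D3(BJ)/def2-SVP//B3LYP-D3(BJ)/def2-SVP in the gas phase that comes to 15.1 kcal/mol. As for the shift, in electronic energy in the gas phase, the change from B3LYP-D3(BJ)/def2-SVP to PBE0-D3(BJ)/def2-SVP//B3LYP-D3(BJ)/def2-SVP moves the barrier, counted from the separated molecules, by 0.7 kcal/mol, which counts as about the same. The product side then lies at a reaction energy in electronic energy between the separate, relaxed molecules of the two sides at PBE0-D3(BJ)/def2-SVP//B3LYP-D3(BJ)/def2-SVP in the gas phase that comes to -39.3 kcal/mol.

The third level has a barrier in electronic energy above the separated molecules at ωB97X-D/6-311+G(d,p)//B3LYP-D3(BJ)/def2-SVP in the gas phase that comes to 19.2 kcal/mol. Against the starting level, in electronic energy in the gas phase, the change from B3LYP-D3(BJ)/def2-SVP to ωB97X-D/6-311+G(d,p)//B3LYP-D3(BJ)/def2-SVP raises the barrier, counted from the separated molecules, by 3.4 kcal/mol. Its value for the whole reaction is a reaction energy in electronic energy between the separate, relaxed molecules of the two sides at ωB97X-D/6-311+G(d,p)//B3LYP-D3(BJ)/def2-SVP in the gas phase that comes to -37.2 kcal/mol.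

The fourth level arrives at a barrier in electronic energy above the separated molecules at ωB97M-V/def2-TZVP//B3LYP-D3(BJ)/def2-SVP in the gas phase that comes to 19.4 kcal/mol. Here in electronic energy in the gas phase, the change from B3LYP-D3(BJ)/def2-SVP to ωB97M-V/def2-TZVP//B3LYP-D3(BJ)/def2-SVP raises the barrier, counted from the separated molecules, by 3.6 kcal/mol. For the ring closure the same single points leave a reaction energy in electronic energy between the separate, relaxed molecules of the two sides at ωB97M-V/def2-TZVP//B3LYP-D3(BJ)/def2-SVP in the gas phase that comes to -36.7 kcal/mol.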